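`C[C:5](C)=[N+:7]=[N-:6].C[C:3](C1CC1)=[S:1]`

Five atoms, C5, N7, N6, C3 and S1, make up the ring in which the bonds change, and the reaction as drawn is `C[C:5](C)=[N+:7]=[N-:6].C[C:3](C1CC1)=[S:1]>>C[C:5]1(C)[N:7]=[N:6][C@:3](C)(C2CC2)[S:1]1`. The step drawn here, read from left to right, is a 1,3-dipolar cycloaddition of a diazo compound to a thiocarbonyl group. Partner A is `C[C:5](C)=[N+:7]=[N-:6]`, which bears C5, N6 and N7, and partner B is `C[C:3](=[S:1])C1CC1`, which bears S1 and C3.

What does the drawing demand? Two bonds must form, C5-S1 and N6-C3. C5-N7 drops to a single bond, and S1-C3 drops to a single bond. C5 carries two methyl groups, C3 carries a methyl group and a cyclopropyl ring, N7 bears the formal positive charge and N6 the formal negative one.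

To follow these bonds along the path, the charges are IAO charges and the bond orders are of Wiberg's kind, in the IAO basis, at B3LYP-D3(BJ)/def2-SVP. Does the ring close in one stage, or does one new bond run ahead of the other? The path runs in one stage, and along the path N6-C3 and C5-S1 change together.

How long are the two new bonds at the saddle point? The optimised structure has 2.53 Å for C5-S1 and 2.20 Å for N6-C3 at the transition state. The finished ring has a C5-S1 distance of 1.86 Å at the product end of the path and an N6-C3 distance of 1.48 Å.

How far has each new bond come on the way there? The saddle point carries a C5-S1 bond order of 0.28 at the transition state and an N6-C3 bond order of 0.31. Inside the partners, the bonds show a C5-N7 bond order of 1.32, an S1-C3 bond order of 1.49 and an N7-N6 bond order of 2.24. C5-S1 has made 29% of its change in bond order, and N6-C3 has made 30% of its change in bond order.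

Where between reactants and product does this point lie? This is an early transition state.

Which partner gives electrons to the other? Partner A has given up 0.19 e of charge at the transition state, and partner B has taken up 0.19 e of charge at the transition state. The frontier orbitals offer two pairings: the gap from the HOMO of partner A to the LUMO of partner B at B3LYP-D3(BJ)/def2-SVP, 3.6 eV, is smaller than the gap from the HOMO of partner B to the LUMO of partner A at B3LYP-D3(BJ)/def2-SVP, 4.8 eV.

What does it cost to bend each partner into shape? For the energies, the setting, unless another is named: electronic energy with zero-point energy, B3LYP-D3(BJ)/def2-TZVP//B3LYP-D3(BJ)/def2-SVP, the gas phase, with a barrier measured from the separated molecules. The electronic distortion energy of partner A at B3LYP-D3(BJ)/def2-SVP in the gas phase, 12.7 kcal/mol, is larger than that of partner B, 5.5 kcal/mol. Against that cost stands an electronic interaction energy of -20.2 kcal/mol between the two distorted partners at the transition state at B3LYP-D3(BJ)/def2-SVP in the gas phase.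

How high is the climb to this point? With the saddle point and the minima on both sides kept as optimised at B3LYP-D3(BJ)/def2-SVP, the barrier in electronic energy with zero-point energy above the separated molecules in the gas phase comes to 3.6 kcal/mol at ωB97X-D/6-311+G(d,p), 5.6 kcal/mol at ωB97X-D/def2-TZVP and 2.0 kcal/mol at B3LYP-D3(BJ)/def2-TZVP.

Where does the step end? The ring closes with a reaction energy that comes to -23.6 kcal/mol between the separate, relaxed molecules of the two sides, in electronic energy with zero-point energy at B3LYP-D3(BJ)/def2-TZVP//B3LYP-D3(BJ)/def2-SVP in the gas phase. For steps of this kind the more reliable ωB97M-V/def2-TZVP puts the reaction energy about 9 kcal/mol lower than B3LYP-D3(BJ)/def2-TZVP does, which would make it about -33 kcal/mol with zero-point energy for this step.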